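`C/[C:6]([CH3:5])=[C:9](\c1ccco1)[CH:8]=[O:7]`

The bond to make is H5-O7 and the bond to break is H5-C5, in this reaction: `C/[C:6]([CH3:5])=[C:9](\c1ccco1)[CH:8]=[O:7]>>C[C:6](=[CH2:5])/[C:9](c1ccco1)=[CH:8]\[OH:7]`. The step drawn here, read from left to right, is a [1,5] sigmatropic shift of hydrogen from a methyl group, cis to the carbonyl group, to the oxygen of an enone or enal, giving a dienol. On the left stands the enal. C8 is the aldehyde carbon, carrying one hydrogen, double-bonded to O7 and bonded to C9. C9 is double-bonded to C6 and also carries a furan ring, joined through the ring carbon next to the ring oxygen. That furan is a five-membered ring with one oxygen and four carbons. C6 carries two methyl groups: C5 is the one drawn cis to C8, with H5 among its three hydrogens, and the other is drawn cis to the furan ring. On the right stands the dienol. O7 is now a hydroxyl oxygen on C8, with H5 bonded to it, and C5 is a methylene end with two hydrogens. C5-C6 rises to a double bond, and C6-C9 drops to a single bond. C9-C8 rises to a double bond, and C8-O7 drops to a single bond. The hydroxyl oxygen is drawn cis to C6 across the C9-C8 double bond. Each reaction energy is taken between the reactant and the product, each at its lowest located minimum; electronic energies in the gas phase are used throughout; one set of geometries, optimised at B3LYP-D3(BJ)/def2-SVP, serves both levels. For this step the calculation gives a reaction energy of 4.9 kcal/mol at M06-2X/def2-TZVP and of 6.6 kcal/mol at ωB97M-V/def2-TZVP: a shift of +1.7 kcal/mol. Over 153 counted steps of this class, the same change of level shifts the reaction energy by +1.8 kcal/mol in the median, by +1.5 kcal/mol to +2.0 kcal/mol in eight of ten; this step, one of those counted, lies inside that span. Given a further step of the class, the estimate of the reaction energy at ωB97M-V/def2-TZVP is the value at M06-2X/def2-TZVP plus 1.8 kcal/mol; 0.3 kcal/mol is the margin, as far as that span reaches from the median; the margin is on the shift between the two levels alone, not on how accurate either level is. This step by the rule: 4.9 kcal/mol plus 1.8 kcal/mol comes to 6.7 kcal/mol; at ωB97M-V/def2-TZVP the calculation gives 6.6 kcal/mol; the difference, 0.1 kcal/mol, is inside the margin.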